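In the azide `Fc1ccc([N:5]=[N+:9]=[N-:7])cc1`, N5 carries an aryl ring with a fluorine atom para to the azide group, N9 is the central nitrogen with a formal positive charge, and N7 is the terminal nitrogen with a formal negative charge. In the alkene `CN(C)[CH:4]=[CH2:1]`, C4 carries a dimethylamino group and one hydrogen, while C1 is the methylene end of the double bond. The product as drawn is `CN(C)[C@@H:4]1[N:5](c2ccc(F)cc2)[N:9]=[N:7][CH2:1]1`. The step drawn here, read from left to right, is a 1,3-dipolar cycloaddition of an azide to an alkene. Two bonds form, N5-C4 and N7-C1. The aryl ring stays on N5, the dimethylamino group stays on C4, and the methylene carbon C1 ends up joined to the terminal nitrogen N7. C4-C1 drops to a single bond, and N5-N9 drops to a single bond. The product holds a five-membered ring of three nitrogen atoms and two carbon atoms. Each new bond therefore links one end of the azide unit with one end of the alkene unit.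

For the energies below, unless something else is named, barriers are counted from the complex of the two partners and given in electronic energy, in the gas phase, at B3LYP-D3(BJ)/def2-SVP. For the bonds, the bond orders are of Wiberg's kind, in the IAO basis. Do N5-C4 and N7-C1 change together or one after the other? Along the path N7-C1 changes before N5-C4. The path has a single stage. The two distances to read on the climb belong to N7-C1 and N5-C4. 25% into the stretch of the path in which the bonds change, the electronic energy at B3LYP-D3(BJ)/def2-SVP in the gas phase stands at 13.8 kcal/mol above the complex of the two partners; N5-C4 is 2.54 Å long (bond order 0.12), N7-C1 is 2.08 Å long (0.37). Where on the path does the transition state for N5-C4 and N7-C1 lie? 32% of the stretch of the path in which the bonds change lies before the transition state. The transition state for forming N5-C4 and N7-C1 has a barrier that comes to 14.3 kcal/mol in electronic energy above the complex of the two partners at B3LYP-D3(BJ)/def2-SVP in the gas phase. For the same N5-C4 and N7-C1 distances, the second level gives a barrier that comes to 19.3 kcal/mol in electronic energy above the complex of the two partners at ωB97M-V/def2-TZVP//B3LYP-D3(BJ)/def2-SVP in the gas phase. Which of N5-C4 and N7-C1 has come further at the transition state? N7-C1 is further along than N5-C4 at the transition state. How far have the bond changes come there? Judged by how far the bond changes have come at the transition state, 33% on average (under 40% early, over 60% late), the transition state is early; the per cent of the stretch says where it lies on the way, which is another measure. At which points of the stretch does each of N7-C1 and N5-C4 reach the middle of its change? N7-C1 is half changed at 32% of the stretch of the path in which the bonds change, and N5-C4 is half changed at 70% of that stretch.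

The same two distances, N5-C4 and N7-C1, come up once more. 100% into the stretch of the path in which the bonds change, the electronic energy at B3LYP-D3(BJ)/def2-SVP in the gas phase stands at 7.8 kcal/mol below the complex of the two partners; N5-C4 is 1.61 Å long (bond order 0.82), N7-C1 is 1.47 Å long (0.99). At 100% of that stretch the path is not yet at its end: the energy there lies 9.3 kcal/mol above the minimum at the product end of the path. The calculation finds a reaction energy of -17.1 kcal/mol in electronic energy between the minima at the two ends of the path at B3LYP-D3(BJ)/def2-SVP in the gas phase.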